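We put the drawn step on the board and read it: `COc1ccc(C2=NO[CH:4]C2)cc1OC1CCCC1.N#C[CH:8]=[CH2:7]>>[CH2:7]([CH:8]C#N)[C@H:4]1ON=C(C1)c1cc(c(cc1)OC)OC1CCCC1`. C4 sits in the ring of the substrate, bonded to the ring oxygen and to a ring methylene, and it carries one hydrogen and the unpaired electron. C7 is the terminal methylene of the acrylonitrile, and its neighbour C8 bears the cyano group. On the right, C4-C7 is a new bond, C7-C8 becomes single, and the unpaired electron sits on C8. As drawn, the step is an attack of a carbon radical on an alkene that bears an acceptor group.

What would we expect from these structures alone? The forecaster reasoned that the oxygen lone pair next to C4 should make this a nucleophilic radical. It argued that charge transfer into the cyano-substituted alkene should lower the barrier. Attack at the methylene end should meet little resistance. The forecaster thought that the oxygen should also stabilise the radical somewhat, and that pyramidalising C4 should cost a little. It reasoned that dispersion and dipole contact should bind the partners before reaction, and that this binding should add to the barrier. The forecaster expected an early transition state, so the forming C4-C7 bond should be long there.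

Now we look at the saddle point, where the calculation yields C4-C7 of length 2.34 Å at the transition state and a C4-C7 distance of 1.54 Å at the path's product end. The blind forecast of 2.30 Å for C4-C7 in the transition state lay 0.04 Å too short. For the alkene bond we set three pictures side by side: a C7-C8 distance of 1.33 Å at the reactant end, a C7-C8 distance of 1.35 Å at the saddle and a C7-C8 distance of 1.49 Å at the path's end.

How high is this step? The zero is the two partners' complex, with gas-phase electronic energy. A neural network potential named OrbMol v2 provided the structures and energies. Here we read a barrier of 3.6 kcal/mol. The blind forecast of 7.0 kcal/mol for the barrier turned out 3.4 kcal/mol too high. And the overall energy change? The calculation shows a reaction energy that comes to -23.7 kcal/mol from one end of the path to the other. A single arrangement and conformer of the partners was followed, and a lower one may exist. The potential approximates ωB97M-V/def2-TZVPD.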